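The forecaster had before it only the drawn structures, the list of bonds that change, and the name of the method. It had no geometry of the saddle point, no energy and no bond order. The starting molecule is `C=[C:6](N[C:1](N)=[O:2])[CH:4]=O`, and what comes out of the step is `C=[C:6]1N[C:1]1(N)[O:2][CH:4]=O`.

What do the drawings alone say? C6 carries a terminal methylene group, the formyl carbon C4, and a nitrogen that links it to C1. C1 bears an amino group and the doubly bonded oxygen O2. In the product C1-C6 forms, which closes a ring of three atoms made of C6, the nitrogen and C1. C4-O2 forms as well, C6-C4 breaks, and C1-O2 drops to a single bond. The formyl group thus moves from carbon to oxygen.

How high did the forecaster place the climb? The forecaster reasoned that the small ring with its exocyclic double bond would be costly to build. It reasoned that the conjugation within the urea unit would be destroyed once C1 becomes tetrahedral. The forecaster judged the bond from C6 to C4 to be a strong one, and it expected poor orbital overlap while the formyl group crosses over. Donation from the two nitrogen atoms toward C1 was expected to take only a small amount off the cost.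

Where did it place the saddle point? The forecaster reasoned that the product should lie well above the reactant, so the transition state should look like the product. It pictured C1-C6 as approaching a single bond and C6-C4 as stretched, with C4 expected to lean toward O2.

Now the calculation, beginning with the geometry. At the saddle point the reacting atoms C1, O2, C4 and C6 make up a ring of four atoms, and the structure has a single imaginary frequency of 660i cm-1.

What is the length of the ring-closing bond there? The optimised structure shows a C1-C6 distance of 1.83 Å at the transition state, against a C1-C6 distance of 1.46 Å at the product end of the path. On this bond, the blind forecast of 1.90 Å for C1-C6 at the transition state was 0.07 Å too long, which counts as a hit.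

And the bond that holds the formyl group to carbon? It starts with a C6-C4 distance of 1.50 Å at the reactant end of the path and reaches a C6-C4 distance of 2.15 Å at the transition state. The forecast of 2.10 Å for C6-C4 was 0.05 Å too short, which counts as a hit.

The third bond received no verdict, but its length completes the geometry. The contact between the formyl carbon and the oxygen has a C4-O2 distance of 1.54 Å, set beside a C4-O2 distance of 1.34 Å at the product end of the path.

How high is the saddle point? A word on the convention comes in here: energies are given in electronic energy at ωB97M-V/def2-TZVP//B3LYP-D3(BJ)/def2-SVP in the gas phase, unless something else is named, and a barrier is counted from the minimum at the reactant end of the path. The two minima are separated by a reaction energy in electronic energy between the minima at the two ends of the path at ωB97M-V/def2-TZVP//B3LYP-D3(BJ)/def2-SVP in the gas phase that comes to 44.5 kcal/mol. For the climb itself the calculation finds a barrier of 87.7 kcal/mol in electronic energy above the minimum at the reactant end of the path at ωB97M-V/def2-TZVP//B3LYP-D3(BJ)/def2-SVP in the gas phase. Regarding that height, the blind forecast of 62.0 kcal/mol for the barrier in electronic energy above the minimum at the reactant end of the path at ωB97M-V/def2-TZVP//B3LYP-D3(BJ)/def2-SVP in the gas phase was 25.7 kcal/mol too low.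

How far have the bonds come at the top? For what follows, the charges are IAO charges and the bond orders are of Wiberg's kind, in the IAO basis, at B3LYP-D3(BJ)/def2-SVP. Bond by bond, C1-C6 stands at 40% of its change in bond order at the transition state, C4-O2 stands at 61% of its change in bond order, and C6-C4 stands at 70% of its change in bond order. On average the three forming and breaking bonds stand at 57% of their change in bond order. As to the place of the saddle point along the path, the blind forecast that the transition state would be late does not hold: the saddle point is central.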